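`C[S:7]Cc1ccccc1Cl.COC(=O)[CH2:8][Cl:1]`

Look first at what sits on the reacting atoms. S7 carries a methyl group and a benzyl arm, and the ring of that arm bears a chlorine ortho to the benzylic carbon. C8 is a methylene carbon that carries Cl1 and is joined to the carbonyl carbon of a methyl ester. Here is the reaction as drawn, with the labels on the reacting atoms: `C[S:7]Cc1ccccc1Cl.COC(=O)[CH2:8][Cl:1]>>COC(=O)[CH2:8][S@+:7](C)Cc1ccccc1Cl.[Cl-:1]`. As drawn, from left to right, this step is a bimolecular alkylation of a sulfide by an alkyl halide to a sulfonium salt. You can read the changes straight off the drawing: S7-C8 forms and C8-Cl1 breaks, S7 ends with a formal positive charge, and Cl1 leaves as chloride.

What would you expect from these structures alone? The forecaster reasoned that the carbonyl beside C8 should keep the barrier down. The forecaster thought that sulfur as a large, soft nucleophile should help as well. The forecaster argued that the weak donor character of the sulfide and the substituted benzyl arm would raise the barrier a little. From that balance the forecaster expected a definite barrier height. The forecaster expected a single concerted stage with one saddle. The forecaster reasoned that the two bond changes should be coupled through a single inversion, so that neither would clearly lead. The forecaster argued that charge would build along the path and that the transition state should not come very early. The forecaster pictured a central transition state with comparable progress in both bond changes.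

Now walk the path from the reactant end. Unless something else is named, an energy here is an electronic energy at B3LYP-D3(BJ)/ma-def2-SVP (with p functions on hydrogen) in a conductor-like polarizable continuum model of acetonitrile, and a barrier is counted from the complex of the two partners; the geometries were optimised in that medium too. Charges are IAO charges and bond orders are Wiberg bond orders in the IAO basis. How many stages does the path run in? The blind forecast that the path would run in one stage holds: along the path the bonds change in one stage.

Start with S7-C8 and C8-Cl1 on the climb: at 26% of the stretch of the path in which the bonds change the electronic energy at B3LYP-D3(BJ)/ma-def2-SVP (with p functions on hydrogen) in a conductor-like polarizable continuum model of acetonitrile is 11.0 kcal/mol above the complex of the two partners, with S7-C8 at 2.64 Å (bond order 0.19), C8-Cl1 at 2.14 Å (0.67).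

Where does the transition state lie? The transition state comes at 47% of the stretch of the path in which the bonds change. On the position of this saddle, the blind forecast that the transition state would be central holds: the two forming and breaking bonds have made 49% of their change in bond order at the transition state, on average: by that measure (under 40% early, over 60% late) it is central; where it lies on the way, in per cent of the stretch, is another measure.

How high is the barrier itself? On these geometries the calculation gives a 23.0 kcal/mol barrier in electronic energy above the complex of the two partners at ωB97M-V/def2-TZVP//B3LYP-D3(BJ)/ma-def2-SVP (with p functions on hydrogen) in a conductor-like polarizable continuum model of acetonitrile. The path's own barrier comes to a 14.3 kcal/mol barrier in electronic energy above the complex of the two partners at B3LYP-D3(BJ)/ma-def2-SVP (with p functions on hydrogen) in a conductor-like polarizable continuum model of acetonitrile. The blind forecast of 20.0 kcal/mol for the barrier in electronic energy above the complex of the two partners at B3LYP-D3(BJ)/ma-def2-SVP (with p functions on hydrogen) in a conductor-like polarizable continuum model of acetonitrile was 5.7 kcal/mol too high.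

And do the two bonds change together or one after the other? The blind forecast that the two bonds would change together along the path is one that the numbers lean against: the bond orders put the breaking of C8-Cl1 ahead of the forming of S7-C8, though not by enough on every measure for a firm call.

Look once more at S7-C8 and C8-Cl1: at 96% of the stretch of the path in which the bonds change the electronic energy at B3LYP-D3(BJ)/ma-def2-SVP (with p functions on hydrogen) in a conductor-like polarizable continuum model of acetonitrile is 1.3 kcal/mol above the complex of the two partners, with S7-C8 at 1.95 Å (bond order 0.87), C8-Cl1 at 2.84 Å (0.05). At 96% of that stretch the path is not yet at its end: the energy there lies 7.8 kcal/mol above the minimum at the product end of the path. The calculation gives a reaction energy of -6.5 kcal/mol in electronic energy between the minima at the two ends of the path at B3LYP-D3(BJ)/ma-def2-SVP (with p functions on hydrogen) in a conductor-like polarizable continuum model of acetonitrile.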